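For the step `COC(=O)[C:5]#[N+:3][S-:8].CS[CH:6]=[CH2:9]>>COC(=O)[C:5]1=[N:3][S:8][CH2:9][C@@H:6]1SC`, how high is the barrier, how long are the two forming bonds at the transition state, and where on the path does that transition state lie?

The forecaster could see the structures, the bonds that change, the level and the medium, and it could see no number of the calculation. As drawn, from left to right, this step is a 1,3-dipolar cycloaddition of a nitrile sulfide to an alkene. Partner A is `COC(=O)[C:5]#[N+:3][S-:8]`, which bears N3, C5 and S8, and partner B is `[CH2:9]=[CH:6]SC`, which bears C6 and C9. Two bonds form, C5-C6 and S8-C9. The C6-C9 double bond drops to a single bond, and the C5-N3 triple bond drops to a double bond. The ester group stands on C5 and the methylthio group on C6. The product is drawn with a five-membered ring.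

The forecaster reasoned that the ester group would lower the empty orbital of the dipole. It reasoned that the methylthio group would raise the filled orbital of the alkene. The forecaster expected a small gap between these orbitals and a facile reaction. Nitrile sulfides were thought to be reactive and weakly bound dipoles. The forecaster argued that joining C5 to the substituted carbon C6 would be a mismatch, since the filled orbital of the alkene should be largest on the terminal C9. Contact between the ester group and the methylthio group on adjacent ring carbons should also carry a cost. The forecaster judged that both costs would add to the barrier.

For the geometry, the forecaster reasoned that C5-C6 would be the stronger and shorter bond with the better overlap. The forecaster thought that large, polarizable sulfur would leave S8-C9 still extended at the transition state. The forecaster concluded that a strongly exothermic ring closure with both bonds still extended would give an early transition state.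

Now the calculation, and the energies come first. The level is ωB97M-V/def2-TZVP//B3LYP-D3(BJ)/def2-SVP in the gas phase and the energies are given in electronic energy, unless something else is named; a barrier is counted from the separated molecules. The overall step comes out with a reaction energy of -58.7 kcal/mol in electronic energy between the separate, relaxed molecules of the two sides at ωB97M-V/def2-TZVP//B3LYP-D3(BJ)/def2-SVP in the gas phase. The climb to the transition state amounts to a barrier of 6.5 kcal/mol in electronic energy above the separated molecules at ωB97M-V/def2-TZVP//B3LYP-D3(BJ)/def2-SVP in the gas phase. The blind forecast of 12.0 kcal/mol for the barrier in electronic energy above the separated molecules at ωB97M-V/def2-TZVP//B3LYP-D3(BJ)/def2-SVP in the gas phase was 5.5 kcal/mol too high.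

Next comes the form of the path. The path has a single stage, and its saddle point has a single imaginary frequency of 360i cm-1. Reshaping the two molecules carries its own price: the electronic distortion energy of partner B at B3LYP-D3(BJ)/def2-SVP in the gas phase, 4.3 kcal/mol, is smaller than that of partner A, 16.3 kcal/mol. Set against that price stands an electronic interaction energy of -18.8 kcal/mol between the two distorted partners at the transition state at B3LYP-D3(BJ)/def2-SVP in the gas phase.

The carbon-carbon bond is the next thing to examine. The path ends with a C5-C6 distance of 1.52 Å at the product end of the path, and the optimised saddle point has a C5-C6 distance of 2.20 Å at the transition state. The forecast of 2.25 Å for C5-C6 was 0.05 Å too long, which counts as a hit.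

The sulfur-carbon bond comes in the same way. Its path ends with an S8-C9 distance of 1.85 Å at the product end of the path, and the saddle point has an S8-C9 distance of 2.81 Å at the transition state. The forecast of 2.50 Å for S8-C9 was 0.31 Å too short.

What remains is the place of the transition state on the path. By bond order is meant the Wiberg bond order in the IAO basis, by charge the IAO charge, at B3LYP-D3(BJ)/def2-SVP. In the calculation, C5-C6 has made 29% of its change in bond order at the transition state, and S8-C9 has made 25% of its change in bond order. The two forming bonds have made 27% of their change in bond order on average. The blind forecast that the transition state would be early holds: the transition state is early.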